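Start with the groups around the reacting atoms in `NC(=O)/[C:4](O)=[C:8](/[NH2:2])[CH3:3]`. C4 carries a hydroxyl group and a primary amide group, and it is drawn with a double bond to C8. C8 carries the amino nitrogen N2 and the methyl carbon C3. The two ends of the double bond are thus both bonded to a heteroatom, and the methyl group sits on the nitrogen-bearing end.

What has to happen to reach `NC(=O)[C:4](O)([C-:8]=[NH2+:2])[CH3:3]`? The methyl group changes its place. C3-C8 breaks and C3-C4 forms, all in the same step. C4-C8 drops to a single bond, and C8-N2 rises to a double bond. In the product C4 has four single bonds, to the hydroxyl group, the amide group, the methyl group and C8. C8 keeps two neighbours only and is drawn with a negative formal charge, while N2 is drawn with a positive one.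

Which atoms take part at the saddle point? The methyl carbon passes from one carbon to its neighbour, so C3, C4 and C8 form a ring of three atoms there.

How high is the climb for such a shift of a methyl group, and where does the product lie against the reactant? An energy needs its convention before it can be read: what follows is electronic energy at B3LYP-D3(BJ)/def2-SVP in the gas phase wherever nothing else is named, with each barrier counted from the minimum at the reactant end of the path. The calculation gives a 67.0 kcal/mol barrier in electronic energy above the minimum at the reactant end of the path at B3LYP-D3(BJ)/def2-SVP in the gas phase. For the product it gives a reaction energy of 31.4 kcal/mol in electronic energy between the minima at the two ends of the path at B3LYP-D3(BJ)/def2-SVP in the gas phase.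

How much does the barrier move when the same functional is taken with its dispersion term left off? According to the calculation, going from B3LYP-D3(BJ)/def2-SVP to B3LYP/def2-SVP//B3LYP-D3(BJ)/def2-SVP, in electronic energy in the gas phase, moves the barrier, counted from the minimum at the reactant end of the path, by 0.3 kcal/mol, which counts as about the same. The product then comes with a reaction energy of 31.9 kcal/mol in electronic energy between the minima at the two ends of the path at B3LYP/def2-SVP//B3LYP-D3(BJ)/def2-SVP in the gas phase.

What does a change of both functional and basis set do? For the next functional, going from B3LYP-D3(BJ)/def2-SVP to M06-2X/def2-TZVP//B3LYP-D3(BJ)/def2-SVP, in electronic energy in the gas phase, moves the barrier, counted from the minimum at the reactant end of the path, by 1.0 kcal/mol, which counts as about the same. The calculation gives a reaction energy of 29.9 kcal/mol in electronic energy between the minima at the two ends of the path at M06-2X/def2-TZVP//B3LYP-D3(BJ)/def2-SVP in the gas phase.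

And the remaining functional? Here going from B3LYP-D3(BJ)/def2-SVP to ωB97M-V/def2-TZVP//B3LYP-D3(BJ)/def2-SVP, in electronic energy in the gas phase, lowers the barrier, counted from the minimum at the reactant end of the path, by 2.3 kcal/mol. For the product the calculation finds a reaction energy of 27.3 kcal/mol in electronic energy between the minima at the two ends of the path at ωB97M-V/def2-TZVP//B3LYP-D3(BJ)/def2-SVP in the gas phase.

Where do the four barriers stand side by side? The calculation finds that on the geometries optimised at B3LYP-D3(BJ)/def2-SVP, the saddle point's and those of the minima on both sides, the barrier in electronic energy above the minimum at the reactant end of the path in the gas phase comes to 67.4 kcal/mol at B3LYP/def2-SVP, 66.1 kcal/mol at M06-2X/def2-TZVP, 64.7 kcal/mol at ωB97M-V/def2-TZVP and 67.0 kcal/mol at B3LYP-D3(BJ)/def2-SVP.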